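For the step `C[C:1]1=[CH:6]CC[CH:4]=[CH:3]1.CC(=O)OC[CH:5]=[O:7]>>CC(=O)OC[C@H:5]1[C@H:6]2CC[C@H:4]([CH:3]=[C:1]2C)[O:7]1`, how high is the barrier, and how far does that number differ from one level of theory to another?

The new bonds are C6-C5 and C4-O7. C6-C1, C3-C4 and C5-O7 each drop to a single bond, and C1-C3 rises to a double bond. The methyl group stands on C1 and the acetoxymethyl group on C5. The drawn product is bicyclic: C4 and C6 are linked through O7 and C5, through the two ring methylene carbons, and through C3 and C1. As drawn, from left to right, this step is a hetero-Diels-Alder reaction of a diene with a heterodienophile.

The saddle point has the exo shape, with the acetoxymethyl group as reference group, and its reacting atoms form a ring of six atoms. It and the minima on both sides were optimised at B3LYP-D3(BJ)/def2-SVP; B3LYP-D3(BJ)/6-31G(d) and M06-2X/def2-TZVP are single points on those geometries. How far does the barrier at B3LYP-D3(BJ)/6-31G(d) differ from the one at the geometry's own level? And how far does the barrier at M06-2X/def2-TZVP differ from it?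

Unless something else is named, barriers are counted from the separated molecules and given in electronic energy, in the gas phase, at B3LYP-D3(BJ)/def2-SVP. Start with the change of basis set: going from B3LYP-D3(BJ)/def2-SVP to B3LYP-D3(BJ)/6-31G(d)//B3LYP-D3(BJ)/def2-SVP, in electronic energy in the gas phase, moves the barrier, counted from the separated molecules, by 1.0 kcal/mol: the two values count as about the same. The second single point differs in both functional and basis set: going from B3LYP-D3(BJ)/def2-SVP to M06-2X/def2-TZVP//B3LYP-D3(BJ)/def2-SVP, in electronic energy in the gas phase, raises the barrier, counted from the separated molecules, by 7.0 kcal/mol.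

Next come the barriers themselves, starting from the geometry's own level: with the saddle point and the minima on both sides kept as optimised at B3LYP-D3(BJ)/def2-SVP, the barrier in electronic energy above the separated molecules in the gas phase comes to 16.5 kcal/mol at B3LYP-D3(BJ)/def2-SVP, 15.5 kcal/mol at B3LYP-D3(BJ)/6-31G(d) and 23.5 kcal/mol at M06-2X/def2-TZVP.

Now the reaction energies, in the same sequence of levels. The geometry's own level gives a reaction energy of -22.4 kcal/mol at B3LYP-D3(BJ)/def2-SVP in the gas phase, in electronic energy, between the separate, relaxed molecules of the two sides. The first single point gives a reaction energy of -22.7 kcal/mol at B3LYP-D3(BJ)/6-31G(d)//B3LYP-D3(BJ)/def2-SVP in the gas phase, in electronic energy, between the separate, relaxed molecules of the two sides. The second single point gives a reaction energy of -22.3 kcal/mol at M06-2X/def2-TZVP//B3LYP-D3(BJ)/def2-SVP in the gas phase, in electronic energy, between the separate, relaxed molecules of the two sides.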